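Two bonds have to be made in `C/[N:1]=[N+:3](\C)[N-:7]C1CCC1.FC(F)(F)[C:9]#[CH:6]>>C[N:1]1[N:3](C)[N:7](C2CCC2)[CH:6]=[C:9]1C(F)(F)F`: N1-C9 and N7-C6, each joining a nitrogen of one molecule to a carbon of the other. As drawn, from left to right, this step is a 1,3-dipolar cycloaddition of an azimine to an alkyne.

On the left stand two separate molecules. The azimine is an open chain of three nitrogens, with N1 joined to N3 by a double bond and N3 joined to N7 by a single bond. N3 carries the formal positive charge and N7 the formal negative charge. A methyl group sits on N1, a second methyl group sits on N3, and a cyclobutyl group, a four-membered carbon ring, sits on N7. The alkyne has its triple bond between C9 and C6; C6 bears a hydrogen and C9 bears the trifluoromethyl group. On the right stands one neutral molecule, a five-membered ring built from three nitrogens and two carbons, with no formal charge on any atom. The new bond N1-C9 places the nitrogen with its methyl group beside the carbon with the trifluoromethyl group. The new bond N7-C6 places the nitrogen with the cyclobutyl group beside the carbon with the hydrogen. The drawing has no bond that breaks apart. N1-N3 drops to a single bond. C9-C6 is drawn triple on the left and double on the right.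

Each reaction energy is taken between the separate, relaxed molecules of the two sides; only the level of the energy changes: the geometries are those of B3LYP-D3(BJ)/def2-SVP; the comparison is of electronic energies in the gas phase. This step's reaction energy reads -63.1 kcal/mol at B3LYP-D3(BJ)/def2-SVP and -53.7 kcal/mol at B3LYP-D3(BJ)/def2-TZVP: the reaction energy shifts by +9.4 kcal/mol. Over 413 counted steps of this class, shifts run from +7.8 kcal/mol to +11.4 kcal/mol in eight cases of ten, with a median of +9.5 kcal/mol; this step, one of those counted, lies inside that span. With a further step of this class in hand, the estimate of the reaction energy at B3LYP-D3(BJ)/def2-TZVP is the value at B3LYP-D3(BJ)/def2-SVP plus 9.5 kcal/mol, allowing 1.9 kcal/mol, that span's farthest reach from its median; it is the shift's spread that the margin measures: how near either level comes to the true value is another matter. For this step the rule yields -63.1 kcal/mol plus 9.5 kcal/mol, that is -53.6 kcal/mol, where B3LYP-D3(BJ)/def2-TZVP gives -53.7 kcal/mol; 0.1 kcal/mol apart, inside the margin.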